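`CO[C:5](C)=[C:6]=O.COCC[CH:9]=[O:2]`

Take first what the drawings settle. The ketene `CO[C:5](C)=[C:6]=O` has a methoxy group and a methyl group on C5, while its central carbon C6 bears the ketene oxygen. The aldehyde brings C9 and O2, its carbonyl atoms, and C5-C9 forms and C6-O2 forms. The drawn product `COCC[C@@H:9]1[O:2][C:6](=O)[C@:5]1(C)OC` has a four-membered lactone ring.

One thing differs between the two reactions: the aldehyde is `COCC[CH:9]=[O:2]` in the methoxymethyl member and `[O:2]=[CH:9]CC(F)F` in the difluoromethyl member. In both, a methylene on C9 stands between the carbonyl and the varied group. The group itself sits on no atom that gains or loses a bond, and next to none.

What could a group at that distance do? The forecaster reasoned that forming C5-C9 would be the more demanding event. It reasoned that the difluoromethyl group would withdraw electron density more strongly than the methoxymethyl group. That withdrawal should make C9 more electrophilic, and it might also weaken the donation from O2 toward C6. The forecaster expected the gain at C9 to outweigh that loss. It expected the difluoromethyl member to have the lower barrier, and it expected a remote group to give an attenuated effect.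

Unless something else is named, an energy here is an electronic energy at ωB97M-V/def2-TZVP on geometries from B3LYP-D3(BJ)/def2-SVP in the gas phase, and a barrier is counted from the separated molecules. On the order of the two members, the blind forecast that the difluoromethyl member would have the lower barrier holds: the barrier in electronic energy above the separated molecules at ωB97M-V/def2-TZVP//B3LYP-D3(BJ)/def2-SVP in the gas phase for the methoxymethyl member, 21.0 kcal/mol, is higher than that for the difluoromethyl member, 19.6 kcal/mol. Concerning the size of the gap, the blind forecast of 1.5 kcal/mol for the gap by which the difluoromethyl member would lie below the other, both barriers taken in electronic energy above the separated molecules at ωB97M-V/def2-TZVP//B3LYP-D3(BJ)/def2-SVP in the gas phase, came out 0.1 kcal/mol too large, which counts as a hit. From one member to the other, the barrier in electronic energy above the separated molecules at ωB97M-V/def2-TZVP//B3LYP-D3(BJ)/def2-SVP in the gas phase of the difluoromethyl member lies 1.4 kcal/mol below that of the methoxymethyl member.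

What do the two transition states look like? By bond order is meant the Wiberg bond order in the IAO basis, by charge the IAO charge, at B3LYP-D3(BJ)/def2-SVP. The bonds to ask about are C5-C9, one methylene from the varied group, and C6-O2. At the transition state of the methoxymethyl member, C6-O2 is further along than C5-C9. At the transition state of the difluoromethyl member, C5-C9 is less advanced than C6-O2.

And the progress, the charges on the reacting atoms and the evenness of the bond changes? The two members are about the same in the mean share of their change in bond order that the two forming bonds have made, the charge on C5, the charge on C6, the charge on C9, the charge on O2 and the synchronicity, all at the transition state. Where does each saddle point stand on its path? The transition state is central in both members.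

Where does the step end? The reaction energy in electronic energy between the separate, relaxed molecules of the two sides at ωB97M-V/def2-TZVP//B3LYP-D3(BJ)/def2-SVP in the gas phase for the methoxymethyl member, -44.8 kcal/mol, and that for the difluoromethyl member, -45.5 kcal/mol, are about the same.

One check remains: does the difference survive at the level used for the geometries? The barrier in electronic energy above the separated molecules at B3LYP-D3(BJ)/def2-SVP in the gas phase for the methoxymethyl member, 14.4 kcal/mol, is higher than that for the difluoromethyl member, 12.9 kcal/mol.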